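Both reactions start from the same ketene, `O=[C:8]=[CH:2]F`, which carries fluorine on its terminal carbon C2 and has C8 as its central carbon. Its partner is an aldehyde: `C[CH:6]=[O:7]` in the methyl member and `[O:7]=[CH:6]C(F)(F)F` in the trifluoromethyl member. The one change sits on the carbonyl carbon C6, an atom that takes on a new bond. C2-C6 forms and C8-O7 forms in the same step, which closes the ring of the products. C2-C8 drops to a single bond, and C6-O7 drops to a single bond. The products, `C[C@@H]1OC(=O)[C@@H]1F` and `O=C1O[C@H](C(F)(F)F)[C@@H]1F`, each have a four-membered ring.

The forecaster reasoned that attack of the ketene terminus C2 on the carbonyl carbon C6 would set the pace. A trifluoromethyl group on C6 should make that carbon a far better acceptor for C2, and a methyl group should make it less willing to receive C2. The trifluoromethyl group should also slightly dampen donation from O7 into C8. The forecaster judged that the gain at C6 would outweigh this loss. The forecaster concluded that the trifluoromethyl member would have the lower barrier, and it guessed at the size of the gap as well.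

Barriers are counted from the separated molecules; unless something else is named they are given in electronic energy, in the gas phase, at ωB97M-V/def2-TZVP//B3LYP-D3(BJ)/def2-SVP. The blind forecast that the trifluoromethyl member would have the lower barrier holds: the barrier in electronic energy above the separated molecules at ωB97M-V/def2-TZVP//B3LYP-D3(BJ)/def2-SVP in the gas phase for the methyl member, 12.8 kcal/mol, is higher than that for the trifluoromethyl member, 11.7 kcal/mol. As to the size of the difference, the blind forecast of 4.0 kcal/mol for the gap by which the trifluoromethyl member would lie below the other, both barriers taken in electronic energy above the separated molecules at ωB97M-V/def2-TZVP//B3LYP-D3(BJ)/def2-SVP in the gas phase, came out 2.9 kcal/mol too large. In the calculation, the barrier in electronic energy above the separated molecules at ωB97M-V/def2-TZVP//B3LYP-D3(BJ)/def2-SVP in the gas phase of the trifluoromethyl member lies 1.1 kcal/mol below that of the methyl member.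

The next question concerns the transition state of each member. Charges are IAO charges and bond orders are Wiberg bond orders in the IAO basis, at B3LYP-D3(BJ)/def2-SVP. On the position of that point along the path, the transition state is early in both members. The computed structures also give this comparison: the two members are about the same in the mean share of their change in bond order that the two forming bonds have made, the charge on C2 and the synchronicity, all at the transition state.

The varied group stands on C6. The atom to ask about next is therefore C6 itself, one end of the new bond to C2. At this atom, the charge on C6 at the transition state of the methyl member, 0.24 e, is more positive than that at the transition state of the trifluoromethyl member, 0.18 e.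

The other new bond is C8-O7, between the oxygen of the aldehyde and the central carbon of the ketene. Taking its oxygen end, the charge on O7 at the transition state of the trifluoromethyl member, -0.42 e, is more negative than that at the transition state of the methyl member, -0.39 e. At its carbon end, the charge on C8 at the transition state of the methyl member, 0.42 e, is more negative than that at the transition state of the trifluoromethyl member, 0.45 e.

The step ends in the closed ring of each product. For that end of the path, the reaction energy in electronic energy between the separate, relaxed molecules of the two sides at ωB97M-V/def2-TZVP//B3LYP-D3(BJ)/def2-SVP in the gas phase for the methyl member, -45.3 kcal/mol, is higher than that for the trifluoromethyl member, -48.0 kcal/mol.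

Beside these energies stand the barriers at the geometry's own level, a barrier of 9.1 kcal/mol in electronic energy above the separated molecules at B3LYP-D3(BJ)/def2-SVP in the gas phase for the methyl member and a barrier of 8.1 kcal/mol in electronic energy above the separated molecules at B3LYP-D3(BJ)/def2-SVP in the gas phase for the trifluoromethyl member.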